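Take a look at the reaction on the board today: `Fc1ccc([N:4]=[N+:7]=[N-:8])cc1.Br[C:3]#[CH:6]>>Fc1ccc(-[n:4]2[n:7][n:8][cH:6][c:3]2Br)cc1`. The forecaster reasoned that the triple bond should take on N4 and N8 at its two carbons, and that a ring of five atoms should close. The step drawn here, read from left to right, is a 1,3-dipolar cycloaddition of an azide to an alkyne. Partner A is `[N-:8]=[N+:7]=[N:4]c1ccc(F)cc1`, which bears N4, N7 and N8, and partner B is `[CH:6]#[C:3]Br`, which bears C3 and C6. You can read off the drawing that N4 carries the fluorophenyl ring, C3 carries the bromine and C6 carries the hydrogen. Two bonds form, N4-C3 and N8-C6, and the new ring holds N4, N7, N8, C6 and C3.

How hard should this be? The forecaster reasoned that the bromine on C3 should lower the empty orbital of partner B and polarize the triple bond. It thought that this should make partner B a slightly better reactant than a plain terminal alkyne. The forecaster argued that the step should still be demanding, since partner B would have to bend and partner A would have to give up its delocalization.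

And which new bond should be further along? The forecaster mistook N8 for the more nucleophilic end of partner A, which in an azide is the substituted nitrogen, here N4, and reasoned that C6 should be the open terminal carbon. It concluded that N8-C6 should be the more advanced bond. The forecaster judged that N4-C3 should trail, since it would join the aryl-bearing nitrogen to the bromine-bearing carbon and, on that same premise, should have weaker orbital matching. How should the whole transition state look, then? The forecaster pictured both partial bonds as clearly in the bonding range yet well above their final lengths. It concluded that the transition state should be central, roughly midway between reactants and product.

Now you can open the calculation. From here on, unless the sentence names something else, read every energy as electronic energy at ωB97M-V/def2-TZVP on geometries from B3LYP-D3(BJ)/def2-SVP in the gas phase and every barrier as measured from the separated molecules. Start with the frontier orbitals of the two partners: the gap from the HOMO of partner A to the LUMO of partner B at B3LYP-D3(BJ)/def2-SVP, 6.4 eV, and the gap from the HOMO of partner B to the LUMO of partner A at B3LYP-D3(BJ)/def2-SVP, 6.2 eV, are about the same. Next you want the saddle point itself, and the calculation gives it a single imaginary frequency of 437i cm-1. How high does that point stand? You read a barrier of 19.9 kcal/mol in electronic energy above the separated molecules at ωB97M-V/def2-TZVP//B3LYP-D3(BJ)/def2-SVP in the gas phase. The blind forecast of 21.0 kcal/mol for the barrier in electronic energy above the separated molecules at ωB97M-V/def2-TZVP//B3LYP-D3(BJ)/def2-SVP in the gas phase came out 1.1 kcal/mol too high, which counts as a hit. And the step as a whole, from one side of the arrow to the other? For that you have a reaction energy that comes to -73.7 kcal/mol in electronic energy between the separate, relaxed molecules of the two sides at ωB97M-V/def2-TZVP//B3LYP-D3(BJ)/def2-SVP in the gas phase.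

Let us go to the geometry of the saddle point, beginning with the bond at the bromine-bearing carbon. The optimised structure has N4-C3 at 2.25 Å at the transition state. The forecast of 2.30 Å for N4-C3 came out 0.05 Å too long, which counts as a hit. What about the bond at the terminal carbon? Here you find N8-C6 at 2.14 Å. The forecast of 2.15 Å for N8-C6 came out 0.01 Å too long, which counts as a hit. Set the two side by side: N8-C6 at the transition state, 2.14 Å, is shorter than N4-C3, 2.25 Å. For scale, the new ring at the other end has N4-C3 at 1.37 Å at the product end of the path and N8-C6 at 1.36 Å. Now watch the motion across the saddle point. N4-C3 makes up 39% of the stretching of the two forming bonds in the imaginary mode, and N8-C6 makes up 61% of the stretching of the two forming bonds in the imaginary mode.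

One definition before you go on: by bond order is meant the Wiberg bond order in the IAO basis, by charge the IAO charge, at B3LYP-D3(BJ)/def2-SVP. Has charge moved between the reactants? The two partners carry a net charge of 0.02 e on partner A at the transition state and a net charge of -0.02 e on partner B at the transition state. And how far have the new bonds come? You see a bond order of 0.24 for N4-C3 at the transition state and a bond order of 0.31 for N8-C6. Along the old framework you then find a bond order of 1.43 for N4-N7, a bond order of 2.13 for N7-N8 and a bond order of 2.52 for C3-C6. Put the new bonds on a scale from reactants to product. N4-C3 has made 20% of its change in bond order, and N8-C6 has made 23% of its change in bond order. N8-C6 and N4-C3 are about equally far along at the transition state. Along the path the bonds change in one stage. The two forming bonds have made 21% of their change in bond order on average at the transition state. The blind forecast that the transition state would be central does not hold: this is an early transition state.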